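`COC(=O)[C:8]#[N+:2][N-:7]C.FC(F)(F)[C:9]#[CH:3]`

Before trusting any picture of this reaction, list what has to happen. C8-C3 forms and N7-C9 forms. These are the two new bonds, and they join `COC(=O)[C:8]#[N+:2][N-:7]C` to `FC(F)(F)[C:9]#[CH:3]`. The product is `COC(=O)[c:8]1[n:2][n:7](C)[c:9](C(F)(F)F)[cH:3]1`, whose ring has five members as drawn: C8, N2, N7, C9 and C3.

What do the drawings say about the ends that meet? C8 carries the ester group and is drawn with a triple bond to N2, which bears a formal positive charge. N7 carries a methyl group and a formal negative charge. In the alkyne, C9 carries the trifluoromethyl group and C3 carries a hydrogen. In the product the methyl-bearing nitrogen is bonded to the carbon with the trifluoromethyl group, and the ester-bearing carbon is bonded to the carbon with the hydrogen.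

The drawings leave three questions open. Where on the path does the transition state lie? How high is it? How do the two new bonds stand at the top, and how do they stand further on?

None of these can be asked until the terms are fixed. On bonding, charges are IAO charges and bond orders are Wiberg bond orders in the IAO basis. On energy, what follows is electronic energy at B3LYP-D3(BJ)/def2-SVP in the gas phase wherever nothing else is named, with each barrier counted from the complex of the two partners.

Now walk from the reactant end, looking at the five reacting atoms and the two gaps across which they face each other. On the location of the summit, the transition state lies at 19% of the stretch of the path in which the bonds change. What has to be known there is how long each gap is and how much bonding already crosses it. The computed path answers with one point: 19% into the stretch of the path in which the bonds change, the electronic energy at B3LYP-D3(BJ)/def2-SVP in the gas phase stands at 5.2 kcal/mol above the complex of the two partners; C8-C3 is 2.34 Å long (bond order 0.20), N7-C9 is 2.46 Å long (0.15).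

A sceptic also wants a verdict on the position that rests on the bonds themselves, and here judged by how far the bond changes have come, the transition state is early.

How much weight can one number for the height bear? The climb comes out as a 5.2 kcal/mol barrier in electronic energy above the complex of the two partners at B3LYP-D3(BJ)/def2-SVP in the gas phase. A second method applied to the same geometry returns a 7.5 kcal/mol barrier in electronic energy above the complex of the two partners at ωB97M-V/def2-TZVP//B3LYP-D3(BJ)/def2-SVP in the gas phase.

Is there any stop on the way beyond the summit, any intermediate with one bond made and the other still open? In the calculation, the path runs in one stage.

That leaves the far side of the top. The thing to look at next is again the pair of gaps, C8-C3 and N7-C9, at the middle of the stretch, along with the energy relative to the starting complex. There the optimised path has this: 50% into the stretch of the path in which the bonds change, the electronic energy at B3LYP-D3(BJ)/def2-SVP in the gas phase stands at 11.4 kcal/mol below the complex of the two partners; C8-C3 is 1.87 Å long (bond order 0.73), N7-C9 is 2.17 Å long (0.50).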